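`[H]\N=C(N)/[C:8](C)=[CH:5]/[N:3]=[CH:4]/C`

Start with what you can read off the drawing, the groups on and next to the reacting atoms, here a methyl group and an amidine group at C8 and a methyl group at C4: `[H]\N=C(N)/[C:8](C)=[CH:5]/[N:3]=[CH:4]/C>>[H]/N=C(/N)[C@:8]1(C)/[N+:3](=[CH:4]\C)[CH-:5]1`. A carbon-nitrogen bond forms and a carbon-carbon double bond becomes a single bond: this pattern the step shares with the other members of its class, steps that start from one molecule, all from a public data set, all recomputed alike. The class takes in which changing bonds share an atom and leaves out all else in a structure; in size the members go up to 10 non-hydrogen atoms. What is the reactant? It is one open chain, uncharged. The amidine carbon bears an amino group and a doubly bonded nitrogen with its hydrogen, and it is bonded to C8. C8 is joined by a double bond to C5, C5 carries one hydrogen and a single bond to N3, and N3 is joined by a double bond to C4. Which atoms meet? C8 and N3, two bonds apart through C5. C8-N3 forms, and C8-C5 drops to a single bond. What is new in the product? A ring of three atoms: C8, C5 and N3. C8 now holds four different neighbours, the methyl group, the amidine carbon, N3 and C5, and it is drawn as a stereocentre. N3 bears a formal positive charge, and C5 bears a formal negative charge beside its one hydrogen. The geometries come from B3LYP-D3(BJ)/def2-SVP; the barriers, electronic energies in the gas phase, count from the minimum at the reactant end of the path. Between M06-2X/def2-TZVP and ωB97M-V/def2-TZVP this step's barrier moves by +1.4 kcal/mol: from 71.3 kcal/mol to 72.7 kcal/mol. The class's own record, 96 steps computed alike: a median move of -1.2 kcal/mol, eight of ten from -2.0 kcal/mol to 0.0 kcal/mol: this step lies over the upper end of that span. For a next step of this class computed alike, add the class's median to its barrier at M06-2X/def2-TZVP and allow 1.2 kcal/mol either way for the barrier at ωB97M-V/def2-TZVP: in the class itself that held for eight of ten or more of the steps. Left as it stands, this step's 71.3 kcal/mol at M06-2X/def2-TZVP lies 1.4 kcal/mol from its barrier at ωB97M-V/def2-TZVP; with the median added the sum reads 70.1 kcal/mol and misses by 2.6 kcal/mol: outside the allowance; for this one step adding the median widens the miss. This step belongs to the 96 steps counted.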